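The case is a single step between two small molecules, and the drawn structures already fix what must happen. The first partner, `[O-]/C=[CH:3]/[NH+:6]=[CH2:2]`, carries a terminal methylene carbon, C2, joined by a double bond to a positively charged nitrogen, N6. On the other side of N6 stands C3, a carbon that is part of a carbon-carbon double bond whose far end bears a negatively charged oxygen. The second partner, `N[CH:9]=O`, is formamide: its carbon C9 holds an amino group, a carbonyl oxygen and the hydrogen H9.

In the product, `N[C:9](=O)[CH2:2][NH:6][CH2:3]C=O`, the amide carbon is attached to C2, and the former H9 is found on C3, next to an aldehyde group. The formal charges of the first partner are gone. Read from the drawings, C2-C9 forms, C3-H9 forms, and C9-H9 breaks. The bond C2-N6, drawn double in the reactant, drops to a single bond, as does the carbon-carbon double bond at C3, while the carbon-oxygen bond of the first partner rises to a double bond. The atoms C2, N6 and C3 lie in a row in the first partner, and both ends of that row become bonded to what was one carbon-hydrogen unit of formamide.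

Several things remain open. Does the path pass through an intermediate? Where on the path does the transition state lie? How high is the barrier? And where do the three changing bonds stand at given points of the path?

Two conventions are needed for what comes next. For the bonding, by bond order is meant the Wiberg bond order in the IAO basis, by charge the IAO charge. For the energies, what follows is electronic energy at B3LYP-D3(BJ)/def2-SVP in the gas phase wherever nothing else is named, with each barrier counted from the complex of the two partners.

On the shape of the path, the calculation finds that the path runs in one stage. The points of interest are therefore stations on one continuous passage, and at each of them the quantities to inspect are the carbon-carbon contact between the partners, the contact of H9 with C3, and the bond that still holds H9 on the amide carbon.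

On the reactant side of the stretch, at 25% of the stretch of the path in which the bonds change the electronic energy at B3LYP-D3(BJ)/def2-SVP in the gas phase is 23.6 kcal/mol above the complex of the two partners, with C2-C9 at 2.28 Å (bond order 0.15), C3-H9 at 1.86 Å (0.10), C9-H9 at 1.12 Å (0.81).

The next matter is the location of the saddle point. Along this coordinate the transition state lies at 52% of the stretch of the path in which the bonds change, and judged by how far the bond changes have come, the transition state is central. For each of the three bonds the midpoint of its change can be given separately: C2-C9 is half changed at 54% of the stretch of the path in which the bonds change, C9-H9 is half changed at 55% of that stretch, and C3-H9 is half changed at 56% of that stretch.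

The height of the saddle point comes out as a barrier in electronic energy above the complex of the two partners at B3LYP-D3(BJ)/def2-SVP in the gas phase that comes to 32.4 kcal/mol. A single-point energy on the same geometries gives a barrier in electronic energy above the complex of the two partners at ωB97M-V/def2-TZVP//B3LYP-D3(BJ)/def2-SVP in the gas phase that comes to 31.7 kcal/mol.

What is left to inspect is the product end, where the question is how much of the old bond to H9 remains and what the two new bonds have become. There, at 97% of the stretch of the path in which the bonds change the electronic energy at B3LYP-D3(BJ)/def2-SVP in the gas phase is 9.7 kcal/mol below the complex of the two partners, with C2-C9 at 1.75 Å (bond order 0.84), C3-H9 at 1.13 Å (0.88), C9-H9 at 2.11 Å (0.03).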